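`COc1cccc([C:5](=[O:2])[CH:1]=[C:3]=[O:9])c1.C[C:4]#[CH:8]`

How far does the barrier move when you change nothing but the group on C5, and what else moves with it?

Start with the reaction that all six members share, written out here for the 3-methoxyphenyl member: `COc1cccc([C:5](=[O:2])[CH:1]=[C:3]=[O:9])c1.C[C:4]#[CH:8]>>COc1cccc(-[c:5]2[o:2][cH:8][c:4](C)[c:3](=[O:9])[cH:1]2)c1`. On the left you have the ketene `COc1cccc(C(=O)C=C=O)c1` and propyne, `C#CC`. On the right stands `COc1cccc(-c2cc(=O)c(C)co2)c1`, a six-membered ring with one oxygen in it.

What has to happen to get from one side to the other? Read the labels with me. O2 is the ketone oxygen, double-bonded to C5. C3 is the middle carbon of the ketene, between C1 and O9. In propyne, C8 carries the hydrogen and C4 carries the methyl group. Now look at the ring on the right, and you can see that two bonds form. O2-C8 forms, and C3-C4 forms. The rest of the ring has to rearrange as well. C5-C1 rises to a double bond, O2-C5 drops to a single bond, C1-C3 drops to a single bond, and C8-C4 drops to a double bond. O9 ends up outside the ring, on C3, as a carbonyl oxygen.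

What differs from member to member? Only the group on C5, and the labels stay the same throughout. Notice where that group sits. C5 takes part in neither new bond, but it is joined directly to O2, and C1 links it to C3. The varied group therefore stands right beside the reacting atoms.

Now sort the members as drawn. Five of them carry a phenyl ring on C5, and the methyl member, `C[C:5](=[O:2])[CH:1]=[C:3]=[O:9]`, carries a methyl group. Among the five, look at where the ring's own groups stand. In `COc1cccc([C:5](=[O:2])[CH:1]=[C:3]=[O:9])c1` a methoxy group and in `[O:9]=[C:3]=[CH:1][C:5](=[O:2])c1cccc([N+](=O)[O-])c1` a nitro group sit meta to the bond that links the ring to C5. In `O=C=CC(=O)c1cc(F)cc(F)c1` two fluorines occupy both meta positions. In `O=C=CC(=O)c1ccc(Br)cc1` a bromine sits para. In `O=C=CC(=O)c1c(F)c(F)c(F)c(F)c1F` fluorine stands on all five free ring carbons.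

So how high is the climb? Now to the energies. The level is ωB97M-V/def2-TZVP//B3LYP-D3(BJ)/def2-SVP in the gas phase and the energies are given in electronic energy, unless something else is named; a barrier is counted from the separated molecules.

Begin with the two members that each carry one group meta to the link, the methoxy and the nitro. How do their barriers compare? The barrier in electronic energy above the separated molecules at ωB97M-V/def2-TZVP//B3LYP-D3(BJ)/def2-SVP in the gas phase for the 3-nitrophenyl member, 24.4 kcal/mol, is lower than that for the 3-methoxyphenyl member, 25.8 kcal/mol.

Next, put the para bromine beside the two meta fluorines. What do you get for that pair? The barrier in electronic energy above the separated molecules at ωB97M-V/def2-TZVP//B3LYP-D3(BJ)/def2-SVP in the gas phase for the 4-bromophenyl member, 24.5 kcal/mol, and that for the 3,5-difluorophenyl member, 24.3 kcal/mol, are about the same.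

Then pair the pentafluorophenyl member, fluorine on every free ring carbon, with the methyl member, a lone carbon on C5. The barrier in electronic energy above the separated molecules at ωB97M-V/def2-TZVP//B3LYP-D3(BJ)/def2-SVP in the gas phase for the methyl member, 25.0 kcal/mol, is higher than that for the pentafluorophenyl member, 23.4 kcal/mol.

How wide is the whole span? The six values cover a range of 2.4 kcal/mol between the lowest and the highest value of the barrier in electronic energy above the separated molecules at ωB97M-V/def2-TZVP//B3LYP-D3(BJ)/def2-SVP in the gas phase in the series. The geometry method, applied to the same six members, gives a range of 1.9 kcal/mol between the lowest and the highest value of the barrier in electronic energy above the separated molecules at B3LYP-D3(BJ)/def2-SVP in the gas phase in the series.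

Which other quantity changes from member to member along with the barrier? Take a distance you can picture, the new bond C3-C4 at the transition state. In rising order of the length of C3-C4 at the transition state: the 3-nitrophenyl member, 2.08 Å, and the pentafluorophenyl member, 2.08 Å, and the 3,5-difluorophenyl member, 2.09 Å, and the 4-bromophenyl member, 2.09 Å, and the 3-methoxyphenyl member, 2.10 Å, about the same; the methyl member, 2.14 Å.

Now ask how far the bonds have come, and for that you need bond orders. The bond orders are of Wiberg's kind, in the IAO basis, at B3LYP-D3(BJ)/def2-SVP. Where on the path does the saddle point lie? The transition state is early in all six members.

Which of the two new bonds has come further? Take the nitro ring and the difluoro ring as your cases. C3-C4 is further along than O2-C8 at the transition state of the 3-nitrophenyl member, and at the transition state of the 3,5-difluorophenyl member, O2-C8 is less advanced than C3-C4. The ring with five fluorines gets the same question. At the transition state of the pentafluorophenyl member, O2-C8 is less advanced than C3-C4. In figures, O2-C8 has made 17% of its change in bond order at the transition state of the pentafluorophenyl member, and C3-C4 has made 33% of its change in bond order.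

Now go to the member that has no phenyl ring and read off its two new bonds. O2-C8 has made 17% of its change in bond order at the transition state of the methyl member, and C3-C4 has made 30% of its change in bond order.

What does the average look like? For the methoxy ring, on average the two forming bonds stand at 24% of their change in bond order at the transition state of the 3-methoxyphenyl member. For the bromine ring, on average the two forming bonds stand at 24% of their change in bond order at the transition state of the 4-bromophenyl member.

How evenly do the bonds change? That is a separate quantity, and you can read it for every member. The calculation assigns a synchronicity of 0.73 at the transition state of the methyl member and a synchronicity of 0.71 at the transition state of the 3-methoxyphenyl member. Among the rings with halogens or a nitro group you meet a synchronicity of 0.69 at the transition state of the 3-nitrophenyl member, a synchronicity of 0.69 at the transition state of the 4-bromophenyl member and a synchronicity of 0.69 at the transition state of the 3,5-difluorophenyl member. The five fluorines give a synchronicity of 0.68 at the transition state of the pentafluorophenyl member.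

One quantity remains, and it concerns the two ends of the reaction. How do the two sides compare in energy once the ring has closed? For the methoxy ring the result is a reaction energy of -55.0 kcal/mol in electronic energy between the separate, relaxed molecules of the two sides at ωB97M-V/def2-TZVP//B3LYP-D3(BJ)/def2-SVP in the gas phase for the 3-methoxyphenyl member. The ring with five fluorines comes out at a reaction energy of -56.4 kcal/mol in electronic energy between the separate, relaxed molecules of the two sides at ωB97M-V/def2-TZVP//B3LYP-D3(BJ)/def2-SVP in the gas phase for the pentafluorophenyl member. With the methyl group on C5, you arrive at a reaction energy of -56.4 kcal/mol in electronic energy between the separate, relaxed molecules of the two sides at ωB97M-V/def2-TZVP//B3LYP-D3(BJ)/def2-SVP in the gas phase for the methyl member.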